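Which bonds change in `CC(C)(C)O[C:9]([O:7][CH2:8][C:5]#[CH:2])=[CH2:6]>>CC(C)(C)O[C:9](=[O:7])[CH2:6][CH:2]=[C:5]=[CH2:8]`, and what does the calculation give for this step?

On the left, `[CH:2]#[C:5][CH2:8][O:7][C:9](=[CH2:6])OC(C)(C)C` is a ketene acetal: C9 is double-bonded to the methylene carbon C6 and single-bonded to two oxygens. One of these oxygens carries a tert-butyl group. The other, O7, carries the methylene carbon C8, which stands next to the alkyne C5-C2, and the terminal carbon C2 of that alkyne bears one hydrogen. On the right, `[CH2:8]=[C:5]=[CH:2][CH2:6][C:9](=[O:7])OC(C)(C)C` is a tert-butyl ester with C9 as its carbonyl carbon and O7 as its carbonyl oxygen. Its methylene carbon C6 links C9 to an allene, in which C5 is the central carbon, C2 bears one hydrogen and C8 is a methylene end.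

As drawn, from left to right, this step is a propargyl Claisen-type [3,3]-sigmatropic rearrangement to an allene.

On the product side, C6-C2 is a new bond, joining the former methylene end C6 to the former alkyne end C2. O7-C8 is gone. C9-O7 rises to a double bond, and C6-C9 drops to a single bond. C8-C5 rises to a double bond, and the triple bond C5-C2 becomes a double bond.

All energies are electronic energies in the gas phase; the geometries come from B3LYP-D3(BJ)/def2-SVP and stay the same at both levels; a reaction energy is the difference between the reactant and the product, each at its lowest located minimum. The reaction energy of this step is -38.3 kcal/mol at M06-2X/def2-TZVP, -41.1 kcal/mol at ωB97M-V/def2-TZVP; the shift is -2.8 kcal/mol. Within the class, over 197 counted steps, the shift has its median at -3.1 kcal/mol; -3.8 kcal/mol to -2.7 kcal/mol holds eight of ten; this step, one of those counted, lies inside that span. On a further step of the class, its reaction energy at M06-2X/def2-TZVP less 3.1 kcal/mol stands for the one at ωB97M-V/def2-TZVP, with a margin of 0.7 kcal/mol, that span's farthest reach from its median; the margin tells how well the one level can stand in for the other in this class, not how accurate either is. On this step: -38.3 kcal/mol less 3.1 kcal/mol gives -41.4 kcal/mol, against -41.1 kcal/mol at ωB97M-V/def2-TZVP, 0.3 kcal/mol away, inside the margin.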